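In the reactant `NC(=O)[NH+:6]([O-:1])[C:8](N)=O`, the central nitrogen N6 carries four substituents: a hydrogen, the oxide oxygen O1, and two carbamoyl groups, each a carbonyl carbon bearing an amino group. N6 is drawn with a positive formal charge and O1 with a negative one, and the two charged atoms are directly bonded. C8 is the carbonyl carbon of one carbamoyl group and is attached to N6, which places it one atom away from O1. In the product `NC(=O)[NH:6][O:1][C:8](N)=O`, N6 keeps its hydrogen, its bond to O1 and the other carbamoyl group, while C8 is attached to O1, and both formal charges are gone. Reading the two drawings side by side, two bonds change. The bond N6-C8 breaks. The bond C8-O1 forms. The carbamoyl group thus migrates from nitrogen to the neighbouring oxygen, and the link between N6 and O1 stays in place on both sides. At the saddle point the reacting atoms O1, N6 and C8 form a ring of three atoms.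

The saddle point and the minima on both sides of it were optimised at B3LYP-D3(BJ)/def2-SVP in the gas phase, and every other level enters as a single point on those structures. Two questions are open. How high is the climb to the three-membered arrangement? How much energy separates the two ends of the path? A convention comes before any value: unless something else is named, an energy here is an electronic energy at B3LYP-D3(BJ)/def2-SVP in the gas phase, and a barrier is counted from the minimum at the reactant end of the path. For the climb the calculation gives a barrier of 21.9 kcal/mol in electronic energy above the minimum at the reactant end of the path at B3LYP-D3(BJ)/def2-SVP in the gas phase. For the whole step it gives a reaction energy of -25.8 kcal/mol in electronic energy between the minima at the two ends of the path at B3LYP-D3(BJ)/def2-SVP in the gas phase.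

How do these two values move when the level is changed? The same functional and basis set, taken with the dispersion term left out, come next. Here the calculation gives a barrier of 21.4 kcal/mol in electronic energy above the minimum at the reactant end of the path at B3LYP/def2-SVP//B3LYP-D3(BJ)/def2-SVP in the gas phase, and going from B3LYP-D3(BJ)/def2-SVP to B3LYP/def2-SVP//B3LYP-D3(BJ)/def2-SVP, in electronic energy in the gas phase, moves the barrier, counted from the minimum at the reactant end of the path, by 0.6 kcal/mol, which counts as about the same. The step as a whole then has a reaction energy of -27.1 kcal/mol in electronic energy between the minima at the two ends of the path at B3LYP/def2-SVP//B3LYP-D3(BJ)/def2-SVP in the gas phase.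

The next level changes both the functional and the basis set. The calculation gives a barrier of 20.6 kcal/mol in electronic energy above the minimum at the reactant end of the path at M06-2X/def2-TZVP//B3LYP-D3(BJ)/def2-SVP in the gas phase. Set against the starting value, going from B3LYP-D3(BJ)/def2-SVP to M06-2X/def2-TZVP//B3LYP-D3(BJ)/def2-SVP, in electronic energy in the gas phase, lowers the barrier, counted from the minimum at the reactant end of the path, by 1.3 kcal/mol. The accompanying result for the step is a reaction energy of -27.4 kcal/mol in electronic energy between the minima at the two ends of the path at M06-2X/def2-TZVP//B3LYP-D3(BJ)/def2-SVP in the gas phase.

The remaining level keeps that basis set and takes another functional. For the migration of C8 the calculation gives a barrier of 20.5 kcal/mol in electronic energy above the minimum at the reactant end of the path at ωB97M-V/def2-TZVP//B3LYP-D3(BJ)/def2-SVP in the gas phase, along with a reaction energy of -26.8 kcal/mol in electronic energy between the minima at the two ends of the path at ωB97M-V/def2-TZVP//B3LYP-D3(BJ)/def2-SVP in the gas phase. As for the change in the climb, going from B3LYP-D3(BJ)/def2-SVP to ωB97M-V/def2-TZVP//B3LYP-D3(BJ)/def2-SVP, in electronic energy in the gas phase, lowers the barrier, counted from the minimum at the reactant end of the path, by 1.4 kcal/mol.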